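Stay with me at the reactant end of the path, where every bond is as drawn on the left of this scheme: `CC(=O)c1ccc(/[CH:3]=[CH:9]\[CH2:1][SiH3:4])cc1>>CC(=O)c1ccc([C@H:3]([CH:9]=[CH2:1])[SiH3:4])cc1`. You see a benzene ring with an acetyl group on one side and, opposite it, a chain of three carbons. C3 stands on the ring and carries a double bond to C9, C9 is joined to C1, and C1 holds the silyl group through Si4. On the right of the scheme, Si4 is bonded to C3, and the double bond lies between C9 and C1.

As drawn, from left to right, this step is a 1,3-silyl shift of an allylsilane.

Now read off the bonds you must keep track of. Si4-C3 forms and Si4-C1 breaks. C1-C9 rises to a double bond and C9-C3 drops to a single bond. Look at what that means for each carbon. C3 starts with its hydrogen, the ring and the double bond to C9, and ends with four single bonds, one of them to Si4, which makes it a stereocentre in the drawn product. C1 keeps its two hydrogens and trades Si4 for a double bond to C9. The ring, the acetyl group and the three hydrogens on silicon are drawn alike on both sides. So you can watch this step through the two bonds at Si4.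

Now walk along the path with me. Unless something else is named, an energy here is an electronic energy at B3LYP-D3(BJ)/def2-SVP in the gas phase, and a barrier is counted from the minimum at the reactant end of the path. Also, the charges are IAO charges and the bond orders are of Wiberg's kind, in the IAO basis.

Keep your eye on Si4 and on its two carbons, C1 and C3. 26% into the stretch of the path in which the bonds change, the electronic energy at B3LYP-D3(BJ)/def2-SVP in the gas phase stands at 38.7 kcal/mol above the minimum at the reactant end of the path; Si4-C3 is 2.58 Å long (bond order 0.08), Si4-C1 is 2.18 Å long (0.54).

Where does the transition state lie? The transition state comes at 46% of the stretch of the path in which the bonds change. Judged by how far the bond changes have come at the transition state, 49% on average (under 40% early, over 60% late), the transition state is central; the per cent of the stretch says where it lies on the way, which is another measure.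

How high is that saddle point? The calculation gives a barrier of 46.3 kcal/mol in electronic energy above the minimum at the reactant end of the path at B3LYP-D3(BJ)/def2-SVP in the gas phase. Beside it stands a barrier of 47.1 kcal/mol in electronic energy above the minimum at the reactant end of the path at ωB97M-V/def2-TZVP//B3LYP-D3(BJ)/def2-SVP in the gas phase.

Do the two bonds at Si4 change together, or one after the other? Along the path Si4-C3 lags behind Si4-C1. Take each of the two bonds in its own right. Si4-C1 reaches half of its change at 31% of the stretch of the path in which the bonds change, and Si4-C3 reaches half of its change at 61% of that stretch. Along the path the bonds change in one stage.

Now look at Si4, C1 and C3 once more. 75% into the stretch of the path in which the bonds change, the electronic energy at B3LYP-D3(BJ)/def2-SVP in the gas phase stands at 32.2 kcal/mol above the minimum at the reactant end of the path; Si4-C3 is 2.09 Å long (bond order 0.67), Si4-C1 is 2.70 Å long (0.06). The point at 75% of that stretch is not the path's end: its energy stands 28.1 kcal/mol above the minimum at the product end of the path. The step comes with a reaction energy of 4.1 kcal/mol in electronic energy between the minima at the two ends of the path at B3LYP-D3(BJ)/def2-SVP in the gas phase.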